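`[CH:1]#[N+:3][NH-:6].CN(C)[C:2]#[N:4]`

What happens to the atoms in this step, and what barrier does it have?

At the saddle point the reacting atoms form a ring of five, C1, N3, N6, C2 and N4, in the reaction drawn as `[CH:1]#[N+:3][NH-:6].CN(C)[C:2]#[N:4]>>CN(C)[c:2]1[nH:6][n:3][cH:1][n:4]1`. The step drawn here, read from left to right, is a 1,3-dipolar cycloaddition of a nitrile imine to a nitrile. The nitrile imine `[CH:1]#[N+:3][NH-:6]` is a chain of three heavy atoms: C1 bears one hydrogen and is triple-bonded to N3, which carries the positive formal charge, and N3 is singly bonded to N6, which bears one hydrogen and the negative formal charge. In the nitrile `CN(C)[C:2]#[N:4]`, C2 bears a dimethylamino group and is triple-bonded to N4. Two bonds form, C1-N4 and N6-C2. C1-N3 drops to a double bond, and N4-C2 drops to a double bond. The product `CN(C)[c:2]1[n:4][cH:1][n:3][nH:6]1` has a neutral five-membered ring, with one hydrogen on C1, one on N6, and the dimethylamino group on C2.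

Measured from the separated molecules, the two barriers share one level, B3LYP-D3(BJ)/def2-SVP in the gas phase, which also gave geometries and harmonic frequencies; in this class two molecules meet at the saddle point. Zero-point energy is what a molecule's vibrations keep at absolute zero; a barrier takes in its change from starting point to saddle point. This step's barrier is 3.5 kcal/mol in electronic energy and 5.3 kcal/mol with zero-point energy: a correction of +1.8 kcal/mol. Among 39 steps of this class the correction runs from +0.5 kcal/mol to +1.3 kcal/mol in four cases of five, with +0.8 kcal/mol as its median; the step told here lies over that range. For a further step of the class: its electronic barrier plus 0.8 kcal/mol, margin 0.5 kcal/mol: enough in at least four of five counted steps. Checked on this step itself: 4.3 kcal/mol from the rule, 5.3 kcal/mol from the calculation, a distance of 1.0 kcal/mol, outside the margin.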